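Student: How close can somebody get to the barrier and the transition-state geometry of this cycloaddition from the drawn structures alone?

Let us begin with what the forecaster had in front of it and what it lacked. It saw the two reactants, the product, the list of bonds that change, and the kind of energy that was asked for. It saw no energy, no length and no bond order from the calculation. The whole reaction, with labels on the reacting atoms, is `N#CC[N:2]=[N+:7]=[N-:4].CC(C)O[CH:9]=[CH2:1]>>CC(C)O[C@H:9]1[N:2](CC#N)[N:7]=[N:4][CH2:1]1`. To fix the names, partner A is `N#CC[N:2]=[N+:7]=[N-:4]`, which bears N2, N4 and N7, and partner B is `[CH2:1]=[CH:9]OC(C)C`, which bears C1 and C9. Reading the drawing, N2 carries the cyanomethyl group, N7 is the middle nitrogen and N4 is the end nitrogen of the chain. On the other molecule, C9 bears the isopropoxy oxygen and C1 is the methylene end. N2-C9 forms and N4-C1 forms, so a five-membered ring closes in the product.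

Now the reasoning. The forecaster reasoned that the oxygen lone pair would push electron density toward C1. It thought that C9 could carry positive character next to the oxygen. The forecaster argued that the cyano group would pull density out of the nitrogen chain, and that N4 would be the end that takes up electrons. From this it expected the contact of C1 with N4 to be tighter at the saddle point than the contact of C9 with N2. The forecaster judged that such a push-pull pairing should give an easier climb than an alkene and an azide without these groups would. It also reasoned that a ring closure releasing energy, with strong polarisation, should place the saddle point early along the path.

Then to the calculation, geometry before energy. The reacting atoms form a ring of five atoms at the saddle point. On the side of the oxygen-bearing carbon, the optimised structure has N2-C9 at 2.34 Å at the transition state, against N2-C9 at 1.47 Å at the product end of the path. For this distance, the blind forecast of 2.48 Å for N2-C9 at the transition state is 0.14 Å longer than the calculated value and counts as a hit. At the methylene end the same structure shows N4-C1 at 2.01 Å, and this bond ends as N4-C1 at 1.48 Å at the product end of the path. The blind forecast of 2.10 Å for N4-C1 at the transition state is 0.09 Å longer than the calculated value and counts as a hit.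

Lengths say where the atoms are; bond orders say how much bonding has set in. A word on definitions: bond orders are Wiberg bond orders in the IAO basis and charges are IAO charges, at B3LYP-D3(BJ)/def2-SVP. Counted that way, N2-C9 has covered 23% of the way to its product bond order at the transition state, while N4-C1 has covered 46% of the way to its product bond order. Over the pair, on average the two forming bonds stand at 34% of their change in bond order. On the position of the saddle point along the path, the blind forecast that the transition state would be early holds: the saddle point is early.

You may also ask which way the electrons move between the two molecules. The orbital energies speak to that: the gap from the HOMO of partner B to the LUMO of partner A at B3LYP-D3(BJ)/def2-SVP, 4.6 eV, is smaller than the gap from the HOMO of partner A to the LUMO of partner B at B3LYP-D3(BJ)/def2-SVP, 8.8 eV. In the computed charges, partner B has given up 0.24 e of charge at the transition state.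

What remains is the height of the climb, and for that a convention is needed: energies are given in electronic energy at ωB97M-V/def2-TZVP//B3LYP-D3(BJ)/def2-SVP in the gas phase, unless something else is named, and a barrier is counted from the separated molecules. The geometries come from a smaller level, where the climb can be split into parts: the 25.3 kcal/mol of electronic energy to distort partner A, the 6.7 kcal/mol of electronic energy to distort partner B and the electronic interaction energy of -22.9 kcal/mol between them add up to the barrier of 9.1 kcal/mol in electronic energy above the separated molecules at B3LYP-D3(BJ)/def2-SVP in the gas phase. With the structures kept fixed and the energy taken again, the calculation arrives at a 16.9 kcal/mol barrier in electronic energy above the separated molecules at ωB97M-V/def2-TZVP//B3LYP-D3(BJ)/def2-SVP in the gas phase. Set against that number, the blind forecast of 14.0 kcal/mol for the barrier in electronic energy above the separated molecules at ωB97M-V/def2-TZVP//B3LYP-D3(BJ)/def2-SVP in the gas phase lies 2.9 kcal/mol under the calculated value.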